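Start with the drawing and with what sits on the reacting atoms: `C[C:7]#[N+:4][S-:8].COC[C:3](c1ncco1)=[O:5]>>COC[C@:3]1(c2ncco2)[S:8][N:4]=[C:7](C)[O:5]1`. On the left you have `C[C:7]#[N+:4][S-:8]`, a chain of three atoms, C7, N4 and S8. What does that chain carry? C7 bears a methyl group, N4 bears a formal plus charge, S8 bears a formal minus charge, and neither N4 nor S8 has any further group. Now take the second molecule, `COC[C:3](=[O:5])c1ncco1`. Its carbonyl group is C3 and O5, and O5 carries nothing else. C3 bears two groups. One is a methoxymethyl group, joined through its methylene carbon, which puts the ether oxygen next but one to C3. The other is an oxazole ring, joined through the ring carbon that stands between the ring nitrogen and the ring oxygen. That ring has five atoms: three carbons, one nitrogen and one oxygen.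

As drawn, from left to right, this step is a 1,3-dipolar cycloaddition of a nitrile sulfide to a carbonyl group.

Which atoms meet? Follow the labels across the arrow. O5 ends up on C7, and S8 ends up on C3, so C7-O5 is a new bond and S8-C3 is a new bond. Two bonds form. What happens to the bonds that were there already? C7-N4, a triple bond on the left, stands as a double bond on the right, and O5-C3 drops to a single bond. Does anything come apart? Nothing does: every atom of both molecules is still there in `COC[C@@]1(c2ncco2)OC(C)=NS1`.

Now walk round that product by label: from C3 to S8, from S8 to N4, from N4 to C7, from C7 to O5, and from O5 back to C3. That walk closes a ring of five atoms. What has become of the groups you began with? C7 keeps its methyl group. C3 keeps the methoxymethyl group and the oxazole ring, and it now also carries S8 and O5, which gives it four different neighbours and one configuration as drawn. The formal charges on N4 and S8 are gone from the drawing of the product.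

A bond's progress is the share made of its change in Wiberg bond order from end to end of the path; the energies, electronic, in the gas phase, at B3LYP-D3(BJ)/def2-SVP, count from the complex of the two partners. 9.5 kcal/mol up to the saddle point, -20.6 kcal/mol from end to end of the path. The saddle point has C7-O5 at 1.95 Å (bond order 0.31) and S8-C3 at 2.57 Å (bond order 0.32). The 56 steps of its class, computed alike, have a median of 32% for how far the two forming bonds have come at the saddle point, and eight of ten lie between 29% and 34%; here it is 32% on the mean: this step lies inside that span. Cut in two at their median reaction energy, -23.5 kcal/mol, these steps stand so: the more downhill half has its saddle points at a median of 31%, the other half at 32%: within a point of each other: in this class the two halves do not part; this step is of the less downhill half. Three classes computed alike, in the order of their median reaction energies, each with that median and with the median of how far the bonds have come at its saddle points: 44 steps of the kind an uncatalysed four-centre hydrosilylation of a carbonyl group: -36.5 kcal/mol, 42%; this step's own class, 56 steps: -23.5 kcal/mol, 32%; 136 steps of the kind a 1,3-shift of a silyl group from carbon to oxygen: -7.9 kcal/mol, 54%. Within 3 points of the median of this step's class: there lie eight of ten or more of its steps, and so much a next step of the class has to allow for. For steps much like this one the more reliable ωB97M-V/def2-TZVP puts the reaction energy about 12 kcal/mol lower than B3LYP-D3(BJ)/def2-SVP does, which would make it about -33 kcal/mol for this step. At ωB97M-V/def2-TZVP the median reaction energy for this step's class would be about -36 kcal/mol in place of -23.5 kcal/mol.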